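How high is the barrier of this step, `CNC(=O)[CH2:5][CH2:4][O:6][C:3](SC)=[S:1]>>CNC(=O)[CH:5]=[CH2:4].CS[C:3](=[O:6])[SH:1]`, and what does its transition state look like?

The forecaster thought of one ring of six atoms at the sight of these structures: S1, C3, O6, C4, C5 and H5. The step drawn here, read from left to right, is a Chugaev elimination.

Read the drawing with me for a moment, since everything else starts from it. C5 carries the amide carbonyl group and H5, and it is joined to C4. C4 is joined to O6, O6 is joined to C3, and C3 bears the methylthio group and the thione sulfur S1. H5-S1 forms in this step, while H5-C5 and C4-O6 break. C5-C4 rises to a double bond, O6-C3 rises to a double bond, and C3-S1 drops to a single bond. H5 moves from C5 to S1, and two molecules come out of the one.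

Now follow the forecaster toward the barrier. The forecaster pictured S1 as an internal base pulling H5 off C5. The forecaster reasoned that the amide on C5 should make H5 more acidic. It reasoned that negative character developing at C5 could spread into the carbonyl, and that this should lower the barrier against a plain alkyl analogue. The forecaster argued that the methylthio group on C3 should keep S1 nucleophilic enough to accept H5. It also expected conjugation of the amide carbonyl with the forming alkene to help a little. The forecaster judged that the leaving group should count against the reaction, since the carbon-oxygen bond would have to break without much charge separation. It concluded that this should hold the barrier up.

For the geometry, the forecaster pictured the hydrogen transfer as roughly midway at the saddle point. It expected H5-C5 to be stretched well past its normal length and still unbroken. It expected H5-S1 to stand longer than in the product by a comparable margin. The transition state as a whole should sit near the middle of the path.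

Now let us turn to the calculation and take one question at a time. The transition state has a single imaginary frequency of 816i cm-1. Here is how that motion divides among the bonds: of the stretching of the three forming and breaking bonds in the imaginary mode, H5-S1 makes up 47%; of the stretching of the three forming and breaking bonds in the imaginary mode, H5-C5 makes up 49%; of the stretching of the three forming and breaking bonds in the imaginary mode, C4-O6 makes up 4%.

Let us look at the bond that H5 leaves. The calculation starts from H5-C5 at 1.10 Å at the reactant end of the path. The optimised saddle point has H5-C5 at 1.30 Å at the transition state. The forecast of 1.38 Å for H5-C5 came out 0.08 Å too long, which counts as a hit.

The sulfur side comes next. The computed path ends with H5-S1 at 1.35 Å at the product end of the path, and the transition state holds H5-S1 at 1.71 Å at the transition state. The forecast of 1.70 Å for H5-S1 came out 0.01 Å too short, which counts as a hit.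

The third bond to check joins carbon and oxygen. Its path opens with C4-O6 at 1.44 Å at the reactant end of the path and reaches C4-O6 at 1.99 Å at the transition state.

Lengths are one measure, and bond orders are another. To be clear on terms, by bond order is meant the Wiberg bond order in the IAO basis, by charge the IAO charge, at B3LYP-D3(BJ)/def2-SVP. At the saddle point the calculation has H5-S1 with a bond order of 0.40 at the transition state, H5-C5 with a bond order of 0.50 and C4-O6 with a bond order of 0.36. The bond order of C4-O6 at the transition state, 0.36, is smaller than that of H5-C5, 0.50. Around the rest of the ring there stand C5-C4 with a bond order of 1.33 at the transition state, O6-C3 with a bond order of 1.51 and C3-S1 with a bond order of 1.27.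

Charges can be read in the same way, atom by atom. For the oxygen, the calculation has -0.30 e on O6 at the reactant end of the path and -0.40 e on O6 at the transition state. For the sulfur, it has -0.21 e on S1 at the reactant end of the path and -0.17 e on S1 at the transition state.

How far along is the whole step at the saddle point? H5-S1 has covered 41% of the way to its product bond order; H5-C5 has covered 47% of the way to its product bond order; C4-O6 has covered 60% of the way to its product bond order. On average the three forming and breaking bonds stand at 49% of their change in bond order, with a synchronicity of 0.90 at the transition state. The blind forecast that the transition state would be central holds: the transition state is central. Along the path the bonds change in one stage.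

That leaves the height you asked about. The level is ωB97X-D/def2-SVP//B3LYP-D3(BJ)/def2-SVP in the gas phase and the energies are given in enthalpy, unless something else is named; a barrier is counted from the minimum at the reactant end of the path. Between the two ends of the path, the calculation has a reaction energy in enthalpy between the minima at the two ends of the path at ωB97X-D/def2-SVP//B3LYP-D3(BJ)/def2-SVP in the gas phase that comes to 6.4 kcal/mol. The climb itself comes out as a barrier of 38.1 kcal/mol in enthalpy above the minimum at the reactant end of the path at ωB97X-D/def2-SVP//B3LYP-D3(BJ)/def2-SVP in the gas phase. The blind forecast of 31.0 kcal/mol for the barrier in enthalpy above the minimum at the reactant end of the path at ωB97X-D/def2-SVP//B3LYP-D3(BJ)/def2-SVP in the gas phase came out 7.1 kcal/mol too low.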